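`Clc1ccc([N:1]=[N+:4]=[N-:6])cc1.CCO[C:8]#[CH:9]`

What happens to this azide and alkyne cycloaddition when the methyl group on C8 is replaced by an ethoxy group?

Let us start with what the drawings show, before any energy comes in. Both members share the azide `[N-:6]=[N+:4]=[N:1]c1ccc(Cl)cc1`, and its N1 carries the chlorophenyl ring. The alkyne partner is `[CH:9]#[C:8]OCC` in the ethoxy member and `[CH:9]#[C:8]C` in the methyl member. C9 carries a hydrogen in both alkynes, and C8 carries the varied group. In the ethoxy member, the oxygen sits directly on C8. The whole change, as drawn for the ethoxy member, is `Clc1ccc([N:1]=[N+:4]=[N-:6])cc1.CCO[C:8]#[CH:9]>>CCO[c:8]1[n:6][n:4][n:1](-c2ccc(Cl)cc2)[cH:9]1`. N1-C9 forms and N6-C8 forms, so the group that was changed stands on an atom that gains a bond.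

What could one foresee from that alone? The forecaster expected the methyl group to leave the alkyne behaving almost like a plain terminal alkyne. It reasoned that the oxygen lone pair of the ethoxy group would raise the occupied frontier level of the alkyne. The forecaster thought that this would narrow the gap to the azide in either orientation. It also expected C8 against N6 to be a less than ideal alignment for the ethoxy alkyne. The forecaster concluded that the ethoxy member should still keep a net advantage, smaller than in its favoured orientation.

Now the energies: the level is ωB97M-V/def2-TZVP//B3LYP-D3(BJ)/def2-SVP in the gas phase, the energies are given in electronic energy and a barrier is counted from the separated molecules, unless something else is named. The blind forecast that the ethoxy member would have the lower barrier does not hold: the barrier in electronic energy above the separated molecules at ωB97M-V/def2-TZVP//B3LYP-D3(BJ)/def2-SVP in the gas phase for the methyl member, 20.9 kcal/mol, is lower than that for the ethoxy member, 22.3 kcal/mol. Turning to the size of the difference, the blind forecast of 1.5 kcal/mol for the gap by which the ethoxy member would lie below the other, both barriers taken in electronic energy above the separated molecules at ωB97M-V/def2-TZVP//B3LYP-D3(BJ)/def2-SVP in the gas phase, came out 2.9 kcal/mol too large. As computed, the barrier in electronic energy above the separated molecules at ωB97M-V/def2-TZVP//B3LYP-D3(BJ)/def2-SVP in the gas phase of the ethoxy member lies 1.4 kcal/mol above that of the methyl member.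

Next we can look inside each transition state, one bond at a time. For how far a bond has come, the bond orders are of Wiberg's kind, in the IAO basis, at B3LYP-D3(BJ)/def2-SVP. The transition state is early in both members.

The varied group stands on C8. The bond to ask about next is therefore N6-C8. N6-C8 at the transition state of the ethoxy member, 2.25 Å, is longer than that bond at the transition state of the methyl member, 2.15 Å.

Then comes the other new bond, N1-C9, set beside N6-C8 within each member. N1-C9 at the transition state of the ethoxy member, 2.21 Å, is shorter than N6-C8, 2.25 Å. In the other member, N1-C9 at the transition state of the methyl member, 2.21 Å, is longer than N6-C8, 2.15 Å. At the transition state of the ethoxy member, N1-C9 and N6-C8 are about equally far along, and at the transition state of the methyl member, N6-C8 and N1-C9 are about equally far along. Across the pair, the two members are about the same in the N1-C9 distance, the mean share of their change in bond order that the two forming bonds have made and the synchronicity, all at the transition state.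

The step ends in a five-membered ring, drawn as `CCOc1cn(-c2ccc(Cl)cc2)nn1` for the ethoxy member and `Cc1cn(-c2ccc(Cl)cc2)nn1` for the methyl member. The reaction energy in electronic energy between the separate, relaxed molecules of the two sides at ωB97M-V/def2-TZVP//B3LYP-D3(BJ)/def2-SVP in the gas phase for the methyl member, -70.8 kcal/mol, is higher than that for the ethoxy member, -79.1 kcal/mol.

One question remains: does the N6-C8 distance at the transition state go along with the barrier in this pair?

In this pair the lower barrier in electronic energy above the separated molecules at ωB97M-V/def2-TZVP//B3LYP-D3(BJ)/def2-SVP in the gas phase goes with the shorter N6-C8 distance at the transition state.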